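A: `[RhH2+:8]<-1<-2(<-[P:5](C(C)C)(CC[P:4]1(C(C)C)C(C)C)C(C)C)(<-[OH:3]C)<-[CH2:1]=[CH:7]2Cc1[n+](c2cc(C)c(cc2[n+](c1C(OC)=[O:6])[O-])C)[O-]>>[RhH+:8]<-1([C@H:7]([CH3:1])Cc2c(C(=[O:6])OC)[n+]([O-])c3cc(C)c(C)cc3[n+]2[O-])(<-[P:4](C(C)C)(CC[P:5]1(C(C)C)C(C)C)C(C)C)<-[OH:3]C` Start at the far end, with a pair of methyl groups on a benzene ring. That ring is fused to a pyrazine ring, together a quinoxaline, and both ring nitrogens carry an oxygen.

B: The pyrazine ring also bears a methyl ester, with O6 as its carbonyl oxygen. On the next ring carbon sits a methylene link, and it leads to the alkene C7-C1.

A: Both alkene carbons reach Rh8 side-on. The metal also holds H8 and another, unnamed hydrogen, and H3 sits on the oxygen of the methanol.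

B: What happens here is a hydride shift from a cationic rhodium dihydride to the end carbon of a bound alkene.

A: In the starting complex Rh8 carries bis(diisopropylphosphino)ethane and methanol.

B: The neural network potential OrbMol v2 provided the coordinates and energies.

A: What charge does the whole carry, and does anything pair with it?

B: The complex carries a single positive charge overall, and no counterion was included.

A: Which bonds change?

B: C1-H8 forms while Rh8-H8 and Rh8-C1 turn into an agostic contact.

A: Must the alkene turn first?

B: The alkene starts lined up with the bond from Rh8 to H8, so no turn is in the barrier.

A: How does H8 part from the metal?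

B: Rh8-H8 is 1.60 Å in the transition state, against 1.57 Å before the step and 1.83 Å after the step. Rh8-C1 is 2.25 Å before the step, 2.22 Å at the saddle point and 2.31 Å after the step.

A: And what of the alkene carbons?

B: C7-C1 is 1.37 Å before the step, 1.42 Å at the transition state and 1.49 Å after the step. At the saddle point Rh8-C7 is 2.17 Å, after the step 2.07 Å.

A: Do the phosphorus atoms respond?

B: Rh8-P4 moves from 2.40 Å before the step to 2.35 Å at the transition state and to 2.25 Å after the step. At the saddle point Rh8-P5 measures 2.32 Å; it is 2.28 Å before the step and 2.38 Å after the step.

A: Where does H8 finish?

B: After the step C1-H8 is 1.18 Å. The drawing omits it, but at the end H8 and C1 are still held by Rh8, an agostic contact.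

A: How far along is H8 on its way to C1 in the transition state?

B: No length is given for C1-H8 at the saddle point, where the method is less sure.

A: Does H3 let go of O6 along the way?

B: The contact H3···O6 keeps the value 1.7 Å from start to end.

A: Just this one step of the cycle was computed.

B: Were other arrangements at the metal tried?

A: Forms with the ligands rearranged were not computed.

B: OrbMol v2 imitates ωB97M-V/def2-TZVPD, and a small network trained at this level on like steps corrected its electronic energies.

A: What does the profile look like?

B: Barriers count from the starting form, in gas-phase electronic energy.

A: The path crosses a saddle point 2.5 kcal/mol above the start.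

B: The path was followed from one initial conformer.

A: The end lies 4.1 kcal/mol below the start.

B: That leaves 6.6 kcal/mol for the reverse step.

A: In one direction, forward or back, the barrier is near the error of the method.

B: The electronic energies hold no zero-point energy, and a hydrogen moves in this step.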